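On seeing the structures, the first thought would be of a chain of three nitrogens set against a carbon-carbon triple bond. The step as drawn is `CC(=O)[N-:8]/[N+:3](C)=[N:7]/C.c1coc([C:5]#[CH:9])n1>>CC(=O)[N:8]1[N:3](C)[N:7](C)[C:5](c2ncco2)=[CH:9]1`. The step drawn here, read from left to right, is a 1,3-dipolar cycloaddition of an azimine to an alkyne. Partner A is `C/[N:7]=[N+:3](\C)[N-:8]C(C)=O`, which bears N3, N7 and N8, and partner B is `[CH:9]#[C:5]c1ncco1`, which bears C5 and C9. In partner A, N8 carries the acetyl group and the formal negative charge, N3 carries a methyl group and the formal positive charge, and N7 carries the second methyl group and is drawn double-bonded to N3. In partner B, C5 carries the oxazole ring and C9 is the terminal alkyne carbon with its hydrogen. The product as drawn holds a new five-membered ring of three nitrogens and two carbons. Two bonds form, N7-C5 and N8-C9. N7-N3 drops to a single bond, and the triple bond between C5 and C9 is drawn as a double bond on the product side.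

From these structures the forecaster reasoned that N8 would be the nucleophilic end of the chain and N7 the electrophilic end. It reasoned that the oxazole ring would polarize the alkyne and make C9 the electron-poor and accessible terminus. The forecaster argued that the acetyl group would spread the negative charge of N8 and lower the filled orbital of the chain. It expected this to temper the nucleophilicity of N8 and raise the barrier. The forecaster assumed that the oxazole ring would lower the empty orbital of the alkyne and would partly compensate for that effect. It judged that the filled orbital of partner A would feed into partner B, so that N8-C9 should be the shorter forming bond at the transition state and N7-C5 the longer one. The forecaster guessed one figure for the barrier and one distance for each of the two forming bonds. It expected an early transition state because it thought that the exothermic ring closure would be reached before either new bond had developed much.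

The calculated account starts with the height of the climb. Energies are given in electronic energy at ωB97M-V/def2-TZVP//B3LYP-D3(BJ)/def2-SVP in the gas phase, unless something else is named, and a barrier is counted from the separated molecules. In the calculation, keeping the structures of the saddle point and of the minima on both sides as B3LYP-D3(BJ)/def2-SVP gave them, the barrier in electronic energy above the separated molecules in the gas phase is 2.5 kcal/mol at B3LYP-D3(BJ)/def2-SVP, 11.5 kcal/mol at B3LYP/6-31G(d), 6.8 kcal/mol at M06-2X/6-31G(d) and 10.4 kcal/mol at ωB97M-V/def2-TZVP. The blind forecast of 14.0 kcal/mol for the barrier in electronic energy above the separated molecules at ωB97M-V/def2-TZVP//B3LYP-D3(BJ)/def2-SVP in the gas phase was 3.6 kcal/mol too high. Across the whole step, the computed energies give a reaction energy of -69.7 kcal/mol in electronic energy between the separate, relaxed molecules of the two sides at ωB97M-V/def2-TZVP//B3LYP-D3(BJ)/def2-SVP in the gas phase. The path has a single stage.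

Geometry comes next. As a yardstick, the path ends with N7-C5 at 1.43 Å at the product end of the path and N8-C9 at 1.40 Å. The optimised saddle point has N7-C5 at 2.51 Å at the transition state, and the forecast of 2.40 Å for N7-C5 was 0.11 Å too short, which counts as a hit. The remaining distance is N8-C9 at 1.93 Å. The forecast of 2.15 Å for N8-C9 was 0.22 Å too long.

The electronic structure of the saddle point needs a convention: the bond orders are of Wiberg's kind, in the IAO basis and the charges are IAO charges, at B3LYP-D3(BJ)/def2-SVP. The two new contacts carry an N7-C5 bond order of 0.19 at the transition state and an N8-C9 bond order of 0.43. In the same structure, the bonds already present have an N7-N3 bond order of 1.47 and a C5-C9 bond order of 2.39. Among the frontier orbitals, the gap from the HOMO of partner B to the LUMO of partner A at B3LYP-D3(BJ)/def2-SVP, 4.7 eV, is smaller than the gap from the HOMO of partner A to the LUMO of partner B at B3LYP-D3(BJ)/def2-SVP, 5.1 eV. On the side of the charges, partner A has given up 0.14 e of charge at the transition state, and partner B has taken up 0.14 e of charge at the transition state. At N8 the path starts with a charge of -0.36 e on N8 at the reactant end of the path and reaches a charge of -0.21 e on N8 at the transition state.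

How far have the forming bonds come? N7-C5 stands at 18% of its change in bond order, and N8-C9 stands at 39% of its change in bond order. On average the two forming bonds stand at 28% of their change in bond order, with a synchronicity of 0.64 at the transition state. The blind forecast that the transition state would be early holds: the transition state is early.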